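As drawn, the reaction `C[C:5](O)=[O:8].N[CH:1]=[CH2:7]>>C[C@@:5]1(O)[O:8][C@H:1](N)[CH2:7]1` joins the carbonyl group of `C[C:5](=[O:8])O` to the alkene of `[CH2:7]=[CH:1]N`. C5 bears a methyl and a hydroxyl group, C1 bears the amino group, and C7 is an unsubstituted methylene end. C5-C7 forms and O8-C1 forms, which closes a ring of four atoms containing one oxygen. In the second reaction, `C[C:5](O)=[O:8].C[C:1](N)=[CH2:7]>>C[C@@:5]1(O)[O:8][C@:1](C)(N)[CH2:7]1`, the hydrogen on C1 is replaced by a methyl group and nothing else is altered. The change sits directly on an atom that gains a bond, and next to C7.

From the structures, the forecaster expected positive charge to develop at C1 while the carbon-carbon bond is made. The forecaster reasoned that a methyl group on that carbon would stabilise such a charge, and that it would also make the alkene a stronger nucleophile toward the carbonyl carbon. Against this, the forecaster thought that ring closure onto a carbon with four non-hydrogen neighbours should be hindered. It reasoned that this penalty would be only partly felt at the transition state because the oxygen-carbon contact should still be long there. The forecaster concluded that the electronic effect would outweigh the penalty.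

A convention is needed at this point: unless something else is named, an energy here is an electronic energy at ωB97M-V/def2-TZVP on geometries from B3LYP-D3(BJ)/def2-SVP in the gas phase, and a barrier is counted from the complex of the two partners. On the order of the two barriers, the blind forecast that the methyl member would have the lower barrier holds: the barrier in electronic energy above the complex of the two partners at ωB97M-V/def2-TZVP//B3LYP-D3(BJ)/def2-SVP in the gas phase for the hydrogen member, 44.9 kcal/mol, is higher than that for the methyl member, 41.0 kcal/mol. The blind forecast of 2.0 kcal/mol for the gap by which the methyl member would lie below the other, both barriers taken in electronic energy above the complex of the two partners at ωB97M-V/def2-TZVP//B3LYP-D3(BJ)/def2-SVP in the gas phase, came out 1.9 kcal/mol too small, which counts as a hit. Stated from one member to the other, the barrier in electronic energy above the complex of the two partners at ωB97M-V/def2-TZVP//B3LYP-D3(BJ)/def2-SVP in the gas phase of the methyl member lies 3.9 kcal/mol below that of the hydrogen member.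

The transition states of both members can then be examined bond by bond; the bond orders are of Wiberg's kind, in the IAO basis, at B3LYP-D3(BJ)/def2-SVP. The methyl group stands on C1. The natural bond to begin with is O8-C1, and in the calculation the share of its change in bond order that O8-C1 has made at the transition state of the hydrogen member, 20%, is larger than that at the transition state of the methyl member, 14%. Within each member the two forming bonds can be set against one another: at the transition state of the hydrogen member, O8-C1 is less advanced than C5-C7, and at the transition state of the methyl member, C5-C7 is further along than O8-C1. For the remaining descriptors of the four-membered ring of reacting atoms, the two members are about the same in the C5-C7 distance, the O8-C1 distance and the share of its change in bond order that C5-C7 has made, all at the transition state. Regarding position along the path, the transition state is central in both members. As to where the step ends, the reaction energy in electronic energy between the minima at the two ends of the path at ωB97M-V/def2-TZVP//B3LYP-D3(BJ)/def2-SVP in the gas phase for the hydrogen member, 8.6 kcal/mol, and that for the methyl member, 7.6 kcal/mol, are about the same.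

The barriers are also available at the level of the geometries themselves. There the optimised structures yield a barrier of 47.8 kcal/mol in electronic energy above the complex of the two partners at B3LYP-D3(BJ)/def2-SVP in the gas phase for the hydrogen member. The corresponding result is a barrier of 43.8 kcal/mol in electronic energy above the complex of the two partners at B3LYP-D3(BJ)/def2-SVP in the gas phase for the methyl member.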